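The 2-chlorophenyl member: `O=[C:2]=[CH:1]Cl.Clc1ccccc1[CH:4]=[O:7]>>O=[C:2]1[C@@H:1](Cl)[C@@H:4](c2ccccc2Cl)[O:7]1`

The 3,5-difluorophenyl member: `O=[C:2]=[CH:1]Cl.Fc1cc(F)cc([CH:4]=[O:7])c1>>O=[C:2]1[C@@H:1](Cl)[C@@H:4](c2cc(F)cc(F)c2)[O:7]1`

The two reactions shown share their class: either one, taken from left to right as drawn, is a [2+2] cycloaddition of a ketene with a carbonyl compound to a beta-lactone.

The left-hand side holds the same partner in both reactions, the ketene `O=[C:2]=[CH:1]Cl`, in which C2 carries a double bond to oxygen and a double bond to C1, and C1 carries chlorine and hydrogen. The other partner is in each case an aldehyde with a double bond between C4 and O7: `[O:7]=[CH:4]c1ccccc1Cl` in the 2-chlorophenyl member, `[O:7]=[CH:4]c1cc(F)cc(F)c1` in the 3,5-difluorophenyl member. The right-hand side of each reaction is a single molecule, a beta-lactone with a ring of four atoms. Two bonds stand there that the left-hand side lacks: C1-C4 and C2-O7. Neither reaction loses a bond between labelled atoms altogether: C1-C2 drops to a single bond, and C4-O7 drops to a single bond. The one group that differs is the substituted phenyl group on C4. In the 2-chlorophenyl member, chlorine stands on the ring carbon next to the point of attachment; in the 3,5-difluorophenyl member, fluorine stands on both meta carbons. On both sides of each reaction this group is bonded directly to C4, an atom whose bonds change: the aldehyde carbon on the left, a lactone ring atom on the right. The halogen atoms stand further off, on the phenyl ring itself.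

The four reaction energies are electronic energies, computed for the gas phase; which member has the lower, that is the more negative, reaction energy is said only for differences above 1.0 kcal/mol; reactants and products keep the structures optimised at B3LYP-D3(BJ)/def2-SVP, at whichever level their energy is computed; for both members the reaction energy is taken between the separate, relaxed molecules of the two sides, right-hand side less left-hand side.

The 2-chlorophenyl member's reaction energy at B3LYP-D3(BJ)/def2-SVP amounts to -35.7 kcal/mol, the 3,5-difluorophenyl member's to -33.3 kcal/mol: a difference of 2.4 kcal/mol, and the 2-chlorophenyl member lies lower.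

The 2-chlorophenyl member has a reaction energy of -37.3 kcal/mol at ωB97M-V/def2-TZVP, the 3,5-difluorophenyl member one of -34.8 kcal/mol, so that the 2-chlorophenyl member lies 2.5 kcal/mol lower.

The 3,5-difluorophenyl member's reaction energy less the 2-chlorophenyl member's equals the energy of an exchange on paper, in which the 3,5-difluorophenyl member's reaction runs forwards and the 2-chlorophenyl member's backwards.

Between B3LYP-D3(BJ)/def2-SVP and ωB97M-V/def2-TZVP the shifts in reaction energy are -1.6 kcal/mol for the 2-chlorophenyl member, -1.5 kcal/mol for the 3,5-difluorophenyl member; the difference was +2.4 kcal/mol and becomes +2.5 kcal/mol: a change of 0.1 kcal/mol.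

For this class the count runs over 461 pairs, which draw on 357 reactions: the median sizes are 0.8 kcal/mol for the shift of a reaction energy and 0.4 kcal/mol for the change of a difference; in eight pairs out of ten the change stays at 0.9 kcal/mol or less; a lower member can be named at B3LYP-D3(BJ)/def2-SVP in 393 pairs: at ωB97M-V/def2-TZVP the same member is lower in 382, the other in none, and the call is too close in 11; this pair was itself counted.

If the pair is a new one of this class, the difference at B3LYP-D3(BJ)/def2-SVP is kept as the estimate at ωB97M-V/def2-TZVP, with 0.9 kcal/mol either way covering eight cases out of ten; the ranking is kept in 382 of 393 ranked pairs; for a single reaction energy the median shift is 0.8 kcal/mol, two times the difference's 0.4 kcal/mol or more; the accuracy of either level is not what these counts test.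

In this pair the difference changes by 0.1 kcal/mol, within the rule's 0.9 kcal/mol; at B3LYP-D3(BJ)/def2-SVP as at ωB97M-V/def2-TZVP, the lower reaction energy belongs to the 2-chlorophenyl member.

How often such an estimate holds was counted on some computed cases of the class; for further cases it may hold less often.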